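`C=C/[CH:7]=[CH:3]\[CH:9]=[CH:2]/[CH2:8]c1ccc(F)cc1>>C=C[CH2:7]/[CH:3]=[CH:9]\[CH:2]=[CH:8]\c1ccc(F)cc1`

`C=C/[CH:7]=[CH:3]\[CH:9]=[CH:2]/[CH2:8]c1ncco1>>C=C[CH2:7]/[CH:3]=[CH:9]\[CH:2]=[CH:8]\c1ncco1`

The two reactions shown share their class: either one, taken from left to right as drawn, is a [1,5]-sigmatropic hydrogen shift.

Both reactions share one open chain of seven carbons, and the atoms that change their bonds carry the same labels in the 4-fluorophenyl member and in the oxazol-2-yl member. On the left-hand side of each reaction, C8 is the methylene carbon at one end of a run of three double bonds, and it holds H8 and the ring. On the right-hand side, C7 is the methylene carbon, holding H8 between the vinyl end and C3, and C8 is a double-bond carbon with one hydrogen and the ring. H8-C7 forms and H8-C8 breaks. C8-C2 rises to a double bond, C9-C3 rises to a double bond, C2-C9 drops to a single bond and C3-C7 drops to a single bond.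

The one group that is changed is the ring on C8: a 4-fluorophenyl group in one member, an oxazol-2-yl group in the other. On both sides of both reactions it stands directly on C8, an atom whose bonds change. The fluorine lies on the ring carbon opposite the attachment point. In the oxazol-2-yl group, the attached ring carbon stands between the ring nitrogen and the ring oxygen.

One definition serves both members: right-hand side less left-hand side, taken between the reactant and the product, each at its lowest located minimum; the same structures, those optimised in the gas phase, are used in both media; a difference of 1.0 kcal/mol or less is too close to call; above that, the lower reaction energy is the more negative or less positive one; only the medium changes; the reaction energies stay electronic and at B3LYP-D3(BJ)/def2-SVP.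

In the gas phase the reaction energy of the 4-fluorophenyl member is 0.8 kcal/mol and that of the oxazol-2-yl member -0.4 kcal/mol; the two differ by 1.2 kcal/mol, with the oxazol-2-yl member the lower.

In a conductor-like polarizable continuum model of acetonitrile the 4-fluorophenyl member shows a reaction energy of 0.8 kcal/mol, the oxazol-2-yl member one of -0.4 kcal/mol: the oxazol-2-yl member is lower in reaction energy by 1.2 kcal/mol.

On paper, the oxazol-2-yl member's reaction forwards and the 4-fluorophenyl member's backwards add up to an exchange, whose energy is the oxazol-2-yl member's reaction energy less the 4-fluorophenyl member's.

As the medium changes, the 4-fluorophenyl member's reaction energy shifts by 0.0 kcal/mol, the oxazol-2-yl member's by 0.0 kcal/mol; the difference is -1.2 kcal/mol both times: unchanged to the tenth.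

From 105 reactions of this class 146 pairs were formed and counted: a reaction energy shifts by 0.4 kcal/mol in the median, a difference by 0.3 kcal/mol (sizes only); eight in ten differences change by 0.7 kcal/mol at most; 81 pairs can be ranked in the gas phase, and in the conductor-like model of acetonitrile the ranking is unchanged in 62, reversed in none and lost, as too close, in 19; this pair was itself counted.

If the pair is a new one of this class, the difference in the conductor-like model of acetonitrile can be put equal to the one in the gas phase, a rule that is off by 0.7 kcal/mol or less eight times out of ten; the lower member stays the lower in 62 of 81 pairs that can be ranked; single reaction energies are shifted more, but less than twice as much: 0.4 kcal/mol against 0.3 kcal/mol in the median; agreement between the two settings is counted; the accuracy of the continuum model is a separate matter.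

In this pair the difference is the same to the tenth at both settings, within the rule's 0.7 kcal/mol; the ranking is the same both times: the oxazol-2-yl member lies lower in the gas phase and in the conductor-like model of acetonitrile.

How often such an estimate holds was counted on some computed cases of the class; for further cases it may hold less often.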